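`COC(=O)Oc1ccc(/[C:8](=[N:9]\C)[N:5]=[N+:1]=[N-:3])cc1>>COC(=O)Oc1ccc(-[c:8]2[n:9](C)[n:3][n:1][n:5]2)cc1`

`C/[N:9]=[C:8](\c1ccc(C2OCCO2)cc1)[N:5]=[N+:1]=[N-:3]>>C[n:9]1[c:8](-c2ccc(C3OCCO3)cc2)[n:5][n:1][n:3]1`

Read from left to right, both reactions drawn here are of one class: each is an azide-tetrazole ring closure.

The one change between the two structures is the group at the para position of the benzene ring. The methoxycarbonyloxy member carries a methoxycarbonyloxy group there, joined to the ring through an oxygen that holds a carbonyl carbon, which in turn holds a methoxy group. The 1,3-dioxolan-2-yl member carries a 1,3-dioxolan-2-yl group, a saturated five-membered ring of two oxygens and three carbons, joined to the benzene ring through the carbon between its two oxygens. Everything else in the two drawings is the same.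

Each reactant has its benzene ring bonded to C8, and the changed group lies para to that bond. C8 holds a double bond to N9, which bears a methyl group, and a single bond to N5, the inner end of the azide chain N5, N1, N3. The ring carbon that holds the changed group is neither a reacting atom nor bonded to one.

In both reactions one bond forms, N9-N3, and none breaks: the end nitrogen of the azide chain closes onto N9. C8-N5 rises to a double bond, and N9-C8 and N5-N1 each drop to a single bond. Each product is a tetrazole, a five-membered ring of one carbon and four nitrogens, with a methyl group on one nitrogen and the para-substituted benzene ring on its carbon.

A gap is called only where it is larger than 1.0 kcal/mol; no structure is optimised anew for the other kind of energy: geometries and harmonic frequencies are those of B3LYP-D3(BJ)/def2-SVP; all barriers here come from one level, B3LYP-D3(BJ)/def2-SVP, in the gas phase; the zero of both barriers is the reactant at its lowest located minimum; the free energies are for 298.15 K, each molecule taken as an ideal gas at 1 atm.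

In electronic energy the barrier is 13.0 kcal/mol for the methoxycarbonyloxy member and 13.0 kcal/mol for the 1,3-dioxolan-2-yl member; no gap shows to the tenth: too close to call.

For the methoxycarbonyloxy member the barrier in free energy is 13.0 kcal/mol, for the 1,3-dioxolan-2-yl member it is 14.4 kcal/mol; between the two lies a gap of 1.4 kcal/mol, the methoxycarbonyloxy member being the lower.

Going from electronic energy to free energy, the barrier of the methoxycarbonyloxy member moves by 0.0 kcal/mol, that of the 1,3-dioxolan-2-yl member by +1.4 kcal/mol; with its sign, as the 1,3-dioxolan-2-yl member's barrier less the methoxycarbonyloxy member's, the gap reads 0.0 kcal/mol and then +1.4 kcal/mol: a move of 1.4 kcal/mol.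

Over 424 counted pairs, made of 368 reactions of this class, barriers move by 0.3 kcal/mol in the median, gaps by 0.1 kcal/mol, each taken without its sign; in eight of ten pairs the gap moves by 0.3 kcal/mol at most; of the 82 pairs whose gap is called in electronic energy, the order is kept in free energy by 79, turned round by none and too close to call for 3; this pair is among those counted.

If a further pair of this class is in question, the gap in electronic energy stands for the gap in free energy, give or take 0.3 kcal/mol in eight cases of ten; the barriers themselves move at least twice as far: 0.3 kcal/mol in the median against 0.1 kcal/mol; what is counted is how the change of the kind of energy carries through a pair, not the error of the harmonic treatment.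

For this pair the gap's move is 1.4 kcal/mol: beyond the 0.3 kcal/mol of eight in ten; in electronic energy the two are too close to call; in free energy the methoxycarbonyloxy member has the lower barrier.

How often such an estimate holds was counted on some computed cases of the class; for further cases it may hold less often.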